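Study notes on this step, reading the drawing `N1N[C@](CC=1C(F)(F)F)(C)C(N(C[CH:7]=[CH2:5])c1c(cc(c([c:8]1)C(F)(F)F)C#N)SCC)=O>>C(F)(F)(c1[c:8]2c(c(cc1C#N)SCC)N(C[CH:7][CH2:5]2)C(=O)[C@@]1(C)NN=C(C(F)(F)F)C1)F` atom by atom. C8 is the ring carbon with the open valence. One ring neighbour of C8 carries the trifluoromethyl group, and the cyano group sits on the next carbon along. The other ring neighbour of C8 carries the amide nitrogen, and the ethylthio group sits on the carbon beyond that. The nitrogen bears a carbonyl group, whose carbon is bonded to the methyl-bearing carbon of a five-membered ring with two nitrogens. The nitrogen also bears the allyl chain: a methylene group, then C7, double-bonded to the terminal C5.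

As drawn, the step is a six-membered ring closure by an aryl radical onto an allyl group.

One bond forms, the new C5-C8 bond, and nothing drawn breaks. C5-C7 falls to a single bond. In the product the open valence sits on C7.

Open questions: how long is the forming bond at the transition state, how much has C5-C7 changed there, how large is the barrier, and where does the energy of the product lie?

The computation gives C5-C8 measuring 2.35 Å at the saddle point, beside C5-C7 measuring 1.34 Å at the saddle. For comparison, the two neighbouring structures carry C5-C7 at 1.32 Å at the reactant end of the path and C5-C7 at 1.49 Å in the path's last minimum. The ring bond comes out with C5-C8 measuring 1.52 Å at the end of the path.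

Now the energies: gas-phase electronic energy is meant, measured from the starting minimum. The origin of the structures and energies is a neural network potential, OrbMol v2. The step has a 3.0 kcal/mol barrier. For where the step finishes, the calculation puts a -37.0 kcal/mol reaction energy from the first minimum to the last. The path started from a single initial conformer. The potential approximates ωB97M-V/def2-TZVPD.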